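`C[O:9][C@H:3](C)[C@@H:8](N)[CH2:7]N`

In this step a methoxy group and an aminomethyl group sit on neighbouring carbons of the reactant, C3 and C8: `C[O:9][C@H:3](C)[C@@H:8](N)[CH2:7]N>>C[O:9][C@@H:8](N)[C@H:3](C)[CH2:7]N`.

The bonds that change in this step: a carbon-carbon bond forms, a carbon-oxygen bond forms, a carbon-carbon bond breaks and a carbon-oxygen bond breaks; the members of its class, steps that start from one molecule, drawn from two public data sets and recomputed here, share this pattern. In the steps of one class the same bonds change and the same ones share an atom; the members have at most 10 non-hydrogen atoms.

What else sits at these two carbons? Beyond the methoxy group, which is bonded through O9, C3 bears a methyl group and one hydrogen. Beyond the aminomethyl group, C8 bears an amino group and one hydrogen. C7 is the methylene carbon of the aminomethyl group, and its amino group is the second in the molecule. The reactant is an open chain with one ether oxygen, O9.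

Which bonds change, and between which atoms? C3-O9 breaks and C8-O9 forms, which carries the methoxy group from C3 to C8. C8-C7 breaks and C3-C7 forms, which carries the aminomethyl group from C8 to C3.

Which atoms make up the reacting centre? C3, C7, C8 and O9 carry all four changes, and at the saddle point they form a ring of four atoms.

What is new in the product? C8 now bears the methoxy group, an amino group and one hydrogen, so one carbon holds both oxygen and nitrogen. C3 now bears the methyl group, the aminomethyl group and one hydrogen.

In this class one molecule passes through the saddle point; its barriers here are measured from the minimum at the reactant end of the path, at B3LYP-D3(BJ)/def2-SVP, gas phase, on that level's own geometries and harmonic frequencies. To the electronic barrier is added the change in zero-point energy, the energy that a molecule's vibrations keep even at absolute zero.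

This step's barrier is 77.3 kcal/mol in electronic energy and 72.2 kcal/mol with zero-point energy: a correction of -5.1 kcal/mol.

92 of this class's steps give a median correction of -4.3 kcal/mol; their middle four fifths span -5.2 kcal/mol to -3.1 kcal/mol; the step told here lies inside that range.

On a further step of the class take 4.3 kcal/mol off the electronic barrier and keep a margin of 1.2 kcal/mol: that held in at least four of five counted steps.

Tried on this step: 77.3 kcal/mol with 4.3 kcal/mol taken off comes to 73.0 kcal/mol; the calculation gives 72.2 kcal/mol: 0.8 kcal/mol off, inside the margin. This step's electronic barrier is better taken from ωB97M-V/def2-TZVP, which on the same geometries gives 85.7 kcal/mol.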